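What could the forecaster see? The two drawn structures, the bonds that change, and the question. It saw no number. I start from the same place.

The reactant is `C/[N:1]=[C:2](/C)[C:8](O)=[CH2:9]`. I walk the chain. N1 is double-bonded to C2. C2 is joined to C8. C8 is double-bonded to C9, a methylene end. N1 and C2 each bear a methyl group. C8 bears the hydroxyl group. The product is `C[N:1]1[CH2:9][C:8](O)=[C:2]1C`. There N1 is tied to C9, so a ring of four atoms has closed. I commit to the bookkeeping. C9-N1 forms. C8-C9 drops to a single bond. C8-C2 rises to a double bond. C2-N1 drops to a single bond. No atom leaves and none arrives.

Now the forecast. The forecaster reasoned that the two chain ends must twist in the same sense while they approach. It reasoned that the open chain gives up two pi bonds for one sigma bond and one pi bond inside a small ring. The forecaster expected the twist to cost conjugation before the new bond could repay anything. In the forecaster's view the hydroxyl group would polarize the terminus only weakly, and it thought that no charge-separated shortcut would open. The methyl groups were expected to give the transition state no help. The forecaster concluded that the barrier should lie close to those of plain dienes closing to cyclobutenes. The forecaster argued that the closure should cost energy overall, so it expected a transition state close to the product in form. It pictured the ring almost shut, with C9-N1 still somewhat stretched beyond its final length.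

Next I take what the calculation gives, geometry ahead of energy. The saddle point has a single imaginary frequency of 680i cm-1. It shows a C9-N1 distance of 2.12 Å at the transition state, and the closed ring holds a C9-N1 distance of 1.50 Å at the product end of the path. For the electron count I need a convention: charges are IAO charges and bond orders are Wiberg bond orders in the IAO basis, at B3LYP-D3(BJ)/def2-SVP. The calculation gives a bond order of 0.59 for C9-N1 at the transition state, and C9-N1 has made 59% of its change in bond order. Around the ring it finds a bond order of 1.29 for C8-C9, a bond order of 1.47 for C8-C2 and a bond order of 1.29 for C2-N1. As for the course of events, along the path the bonds change in one stage. I check the two ends for charge. The calculation puts -0.39 e on C9 at the reactant end of the path and -0.27 e on N1. At the saddle point it puts -0.29 e on C9 at the transition state and -0.26 e on N1.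

Now the energies. The convention: barriers are counted from the minimum at the reactant end of the path; unless something else is named they are given in electronic energy, in the gas phase, at ωB97M-V/def2-TZVP//B3LYP-D3(BJ)/def2-SVP. The calculation gives a barrier of 60.6 kcal/mol in electronic energy above the minimum at the reactant end of the path at ωB97M-V/def2-TZVP//B3LYP-D3(BJ)/def2-SVP in the gas phase. For the whole step it gives a reaction energy of 17.2 kcal/mol in electronic energy between the minima at the two ends of the path at ωB97M-V/def2-TZVP//B3LYP-D3(BJ)/def2-SVP in the gas phase.

I go through the guesses one at a time. On the new bond: the blind forecast of 2.05 Å for C9-N1 at the transition state came out 0.07 Å too short, which counts as a hit. On where the saddle point sits: the blind forecast that the transition state would be late does not hold: the saddle point is central. On the climb: the blind forecast of 42.0 kcal/mol for the barrier in electronic energy above the minimum at the reactant end of the path at ωB97M-V/def2-TZVP//B3LYP-D3(BJ)/def2-SVP in the gas phase came out 18.6 kcal/mol too low.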